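Notes to self on this one. Start at the reactant end of the path, where every bond still stands as drawn on the left of the reaction: `C[C:10]#[N+:2][CH-:9]/[CH:8]=[C:5](/c1cccc(C(F)(F)F)c1)[CH3:4]>>C/[CH:10]=[N:2]/[CH:9]=[CH:8]\[C:5](c1cccc(C(F)(F)F)c1)=[CH2:4]`. Going through the left side atom by atom: C10 carries a methyl group and is triply bonded to N2, which has the formal plus charge. N2 is joined to C9, the carbon with the formal minus charge. C9 bears one hydrogen and is joined to C8, and C8 is doubly bonded to C5. C5 carries two groups, the ring with the trifluoromethyl group and the methyl carbon C4, and H4 is one of the three hydrogens on C4.

As drawn, from left to right, this step is a [1,6] shift of hydrogen from a methyl group, cis to the dipole on the far carbon of the vinyl group, to the nitrile carbon of a C-vinyl nitrile ylide, giving a 2-azatriene.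

Now the right side. The former H4 stands on C10, which has kept its methyl group and is doubly bonded to N2. C4 is a methylene end, doubly bonded to C5. C5 is singly bonded to C8, and C8 is doubly bonded to C9. N2 and C9 carry no formal charge. Counted along the chain, the atoms between the hydrogen's old and new homes run C4, C5, C8, C9, N2, C10, six in all.

A convention for the bond numbers: bond orders are Wiberg bond orders in the IAO basis and charges are IAO charges. As drawn, one bond forms, H4-C10, and one breaks, H4-C4. C4-C5 rises to a double bond, C8-C9 rises to a double bond, and C5-C8 drops to a single bond.

Energies next: what follows is electronic energy at B3LYP-D3(BJ)/def2-SVP in the gas phase, with each barrier counted from the minimum at the reactant end of the path, wherever nothing else is named. The path runs in one stage.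

Where does the transition state lie? The transition state comes at 63% of the stretch of the path in which the bonds change. Look at H4 and its two partners, C4 and C10: 63% into the stretch of the path in which the bonds change, the electronic energy at B3LYP-D3(BJ)/def2-SVP in the gas phase stands at 10.3 kcal/mol above the minimum at the reactant end of the path; H4-C10 is 1.44 Å long (bond order 0.38), H4-C4 is 1.29 Å long (0.55).

How far along is the transition state by the bond changes? Judged by how far the bond changes have come at the transition state, 42% on average (under 40% early, over 60% late), the transition state is central; the per cent of the stretch says where it lies on the way, which is another measure.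

How high is the barrier? The path has a barrier that comes to 10.3 kcal/mol above the minimum at the reactant end of the path, in electronic energy at B3LYP-D3(BJ)/def2-SVP in the gas phase. Beside it stands a barrier that comes to 11.9 kcal/mol above the minimum at the reactant end of the path, in electronic energy at ωB97M-V/def2-TZVP//B3LYP-D3(BJ)/def2-SVP in the gas phase.

Then the same two bonds again, H4-C10 and H4-C4: 97% into the stretch of the path in which the bonds change, the electronic energy at B3LYP-D3(BJ)/def2-SVP in the gas phase stands at 4.9 kcal/mol below the minimum at the reactant end of the path; H4-C10 is 1.10 Å long (bond order 0.86), H4-C4 is 1.98 Å long (0.05).

The point at 97% of that stretch is not the path's end: its energy stands 11.8 kcal/mol above the minimum at the product end of the path. The step comes with a reaction energy of -16.7 kcal/mol between the minima at the two ends of the path, in electronic energy at B3LYP-D3(BJ)/def2-SVP in the gas phase. On the same geometries the more reliable ωB97M-V/def2-TZVP gives this step a reaction energy of -24.4 kcal/mol.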